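`C[C@:9]1([C:6](=O)c2ccccc2F)[CH:2]=[CH:3][CH:8]=[CH:7]1`

Look at C9, the ring carbon that carries the action. It holds a methyl group and the carbonyl carbon C6, and C6 in turn carries a benzene ring with a fluorine beside the point of attachment. The ring around C9 has five carbons. Next to C9 in that ring stand C2 and C7, each with one hydrogen; C2 is double-bonded to C3, and C7 to C8. Here is the step as drawn: `C[C@:9]1([C:6](=O)c2ccccc2F)[CH:2]=[CH:3][CH:8]=[CH:7]1>>C[C:9]1=[CH:7][CH:8]=[CH:3][C@@H:2]1[C:6](=O)c1ccccc1F`.

The step drawn here, read from left to right, is a [1,5]-sigmatropic shift of an acyl group around a cyclopentadiene ring.

What changes in the drawing? The C6-C9 bond breaks and the C6-C2 bond forms. Around the ring, C9-C7 rises to a double bond, as does C3-C8, while C2-C3 and C8-C7 each drop to a single bond.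

The saddle point and the minima on both sides were optimised at B3LYP-D3(BJ)/def2-SVP in the gas phase, and every other level here is a single point on those geometries. Two questions are open. How high is the barrier, and how far does the number differ from level to level?

Energies are given in electronic energy at B3LYP-D3(BJ)/def2-SVP in the gas phase, unless something else is named, and a barrier is counted from the reactant at its lowest located minimum. The calculation gives a 17.9 kcal/mol barrier in electronic energy above the reactant at its lowest located minimum at B3LYP-D3(BJ)/def2-SVP in the gas phase. What do the other levels say? Take away the dispersion term and you have a 17.8 kcal/mol barrier in electronic energy above the reactant at its lowest located minimum at B3LYP/def2-SVP//B3LYP-D3(BJ)/def2-SVP in the gas phase. Keep that term and change the basis set, and you meet an 18.5 kcal/mol barrier in electronic energy above the reactant at its lowest located minimum at B3LYP-D3(BJ)/def2-TZVP//B3LYP-D3(BJ)/def2-SVP in the gas phase. Next comes an 18.3 kcal/mol barrier in electronic energy above the reactant at its lowest located minimum at M06-2X/def2-TZVP//B3LYP-D3(BJ)/def2-SVP in the gas phase. The last level in the series brings a 20.2 kcal/mol barrier in electronic energy above the reactant at its lowest located minimum at ωB97M-V/def2-TZVP//B3LYP-D3(BJ)/def2-SVP in the gas phase.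

And the energy of the whole step, reactant to product? At the geometry's own level you find a -5.7 kcal/mol reaction energy in electronic energy between the separate, relaxed molecules of the two sides at B3LYP-D3(BJ)/def2-SVP in the gas phase. The other levels, in the same order, start with a -8.0 kcal/mol reaction energy in electronic energy between the separate, relaxed molecules of the two sides at B3LYP/def2-SVP//B3LYP-D3(BJ)/def2-SVP in the gas phase. Then you read a -4.5 kcal/mol reaction energy in electronic energy between the separate, relaxed molecules of the two sides at B3LYP-D3(BJ)/def2-TZVP//B3LYP-D3(BJ)/def2-SVP in the gas phase. Beside it stands a -4.5 kcal/mol reaction energy in electronic energy between the separate, relaxed molecules of the two sides at M06-2X/def2-TZVP//B3LYP-D3(BJ)/def2-SVP in the gas phase. The series closes with a -3.7 kcal/mol reaction energy in electronic energy between the separate, relaxed molecules of the two sides at ωB97M-V/def2-TZVP//B3LYP-D3(BJ)/def2-SVP in the gas phase.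

Now set each barrier against the geometry's own level. What does the dispersion term do? At B3LYP-D3(BJ)/def2-SVP, in electronic energy, the D3(BJ) dispersion term moves the barrier, counted from the reactant at its lowest located minimum, by 0.1 kcal/mol, which counts as about the same. And the basis set? Going from B3LYP-D3(BJ)/def2-SVP to B3LYP-D3(BJ)/def2-TZVP//B3LYP-D3(BJ)/def2-SVP, in electronic energy in the gas phase, moves the barrier, counted from the reactant at its lowest located minimum, by 0.6 kcal/mol, which counts as about the same. What about the next level? Going from B3LYP-D3(BJ)/def2-SVP to M06-2X/def2-TZVP//B3LYP-D3(BJ)/def2-SVP, in electronic energy in the gas phase, moves the barrier, counted from the reactant at its lowest located minimum, by 0.4 kcal/mol, which counts as about the same. And the last one? Going from B3LYP-D3(BJ)/def2-SVP to ωB97M-V/def2-TZVP//B3LYP-D3(BJ)/def2-SVP, in electronic energy in the gas phase, raises the barrier, counted from the reactant at its lowest located minimum, by 2.3 kcal/mol.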